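`CC(C)[C:2](C)=[C:6]=O.COC[CH:3]=[O:4]`

Two bonds have to form: C2-C3 and C6-O4. Two more change without breaking. C2-C6 drops to a single bond, and C3-O4 drops to a single bond. I write the whole reaction down so that I can keep the labels straight: `CC(C)[C:2](C)=[C:6]=O.COC[CH:3]=[O:4]>>COC[C@@H:3]1[C@:2](C)(C(C)C)[C:6](=O)[O:4]1`.

Now I place the atoms. One partner is the ketene `C[C:2](=[C:6]=O)C(C)C`. Its C2 carries a methyl group and an isopropyl group, and it is double-bonded to C6. C6 is the central ketene carbon, and it also holds the ketene oxygen. The other partner is the aldehyde `COC[CH:3]=[O:4]`. Its C3 carries a hydrogen and a methoxymethyl group, and O4 is its carbonyl oxygen.

Next I connect them. C2 bonds to C3 and C6 bonds to O4, so a ring closes through C2, C3, O4 and C6. The product `COC[C@H:3]1[O:4][C:6](=O)[C@@:2]1(C)C(C)C` has a four-membered ring. In that ring C2 has four carbon neighbours, and C6 keeps its oxygen as a carbonyl group. The methyl, isopropyl and methoxymethyl groups stay as drawn.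

That leaves my open questions. How high is the barrier? Where on the path does the transition state lie? Do the two new bonds change together or one after the other? Does the path stop anywhere on the way?

I need two conventions for the numbers. Energies are given in electronic energy at B3LYP-D3(BJ)/def2-SVP in the gas phase, unless something else is named, and a barrier is counted from the complex of the two partners. Bond orders are Wiberg bond orders in the IAO basis and charges are IAO charges.

I start at the reactant end of the stretch and look at the two pairs of atoms that have to bond. There, at 3% of the stretch of the path in which the bonds change the electronic energy at B3LYP-D3(BJ)/def2-SVP in the gas phase is 17.9 kcal/mol above the complex of the two partners, with C2-C3 at 2.54 Å (bond order 0.08), C6-O4 at 2.37 Å (0.05).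

Now I go to the top of the path and fix its place. The transition state lies at 31% of the stretch of the path in which the bonds change, and judged by how far the bond changes have come, the transition state is early.

Its height comes next. The calculation finds a barrier in electronic energy above the complex of the two partners at B3LYP-D3(BJ)/def2-SVP in the gas phase that comes to 29.9 kcal/mol. Right beside it I set a barrier in electronic energy above the complex of the two partners at ωB97M-V/def2-TZVP//B3LYP-D3(BJ)/def2-SVP in the gas phase that comes to 30.9 kcal/mol.

On to the two new bonds at that saddle point. At the transition state, C2-C3 and C6-O4 are about equally far along.

I also want the place where each new bond reaches the middle of its change. C2-C3 reaches half of its change at 40% of the stretch of the path in which the bonds change, and C6-O4 reaches half of its change at 42% of that stretch.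

That leaves the question of a stop on the way. The path runs in one stage.

Last I look at the product end, at the same two new bonds inside the finished ring. At 99% of the stretch of the path in which the bonds change the electronic energy at B3LYP-D3(BJ)/def2-SVP in the gas phase is 12.1 kcal/mol below the complex of the two partners, with C2-C3 at 1.58 Å (bond order 0.92), C6-O4 at 1.39 Å (0.98).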